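What is the barrier of the step `Cc1cc(-c2ccoc2)c[n:9][c:7]1[N:5]=[N+:1]=[N-:2]>>Cc1cc(-c2ccoc2)c[n:9]2[c:7]1[n:5][n:1][n:2]2`, and how far does that number differ from level to level?

One bond has to be made, N9-N2, and in the drawing none has to be broken. N9 is the ring nitrogen of the pyridine and stands next to C7. N2 is the terminal nitrogen of the azide chain that C7 carries through N5. C7-N5, a single bond on the left, gains double-bond character. The new bond N9-N2 closes a five-membered ring of N9, C7, N5, N1 and N2, fused to the six-membered ring. The formal charges of the chain, plus on N1 and minus on N2, are gone from the drawing of the product. The methyl group and the furan ring are drawn alike on both sides.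

The step drawn here, read from left to right, is an azide-tetrazole ring closure.

The saddle point and the minima on both sides were optimised at B3LYP-D3(BJ)/def2-SVP in gas phase, and each other level is a single point on those structures. Three questions are open. How high is the barrier at each level? What does each level give for the product against the reactant? How far does each single-point barrier stand from the barrier at the geometry's own level?

What follows is electronic energy at B3LYP-D3(BJ)/def2-SVP in the gas phase, with each barrier counted from the reactant at its lowest located minimum, wherever nothing else is named. The ring closure starts with a barrier of 19.9 kcal/mol at B3LYP-D3(BJ)/def2-SVP in the gas phase, in electronic energy, above the reactant at its lowest located minimum. The single points come next, beginning with a barrier of 20.7 kcal/mol at M06-2X/6-31G(d)//B3LYP-D3(BJ)/def2-SVP in the gas phase, in electronic energy, above the reactant at its lowest located minimum. The remaining level yields a barrier of 19.5 kcal/mol at ωB97M-V/def2-TZVP//B3LYP-D3(BJ)/def2-SVP in the gas phase, in electronic energy, above the reactant at its lowest located minimum.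

Now the other end of the path, where the ring stands closed. Between the two minima the calculation places a reaction energy of 0.3 kcal/mol at B3LYP-D3(BJ)/def2-SVP in the gas phase, in electronic energy, between the reactant and the product, each at its lowest located minimum. The first single point returns a reaction energy of -5.8 kcal/mol at M06-2X/6-31G(d)//B3LYP-D3(BJ)/def2-SVP in the gas phase, in electronic energy, between the reactant and the product, each at its lowest located minimum. The second returns a reaction energy of -5.7 kcal/mol at ωB97M-V/def2-TZVP//B3LYP-D3(BJ)/def2-SVP in the gas phase, in electronic energy, between the reactant and the product, each at its lowest located minimum.

That leaves the shifts of the barrier, taken in the same order of levels. For the first single point, from B3LYP-D3(BJ)/def2-SVP to M06-2X/6-31G(d)//B3LYP-D3(BJ)/def2-SVP the barrier, counted from the reactant at its lowest located minimum, moves by 0.8 kcal/mol: the two values count as about the same; both barriers are in electronic energy in the gas phase. For the second, from B3LYP-D3(BJ)/def2-SVP to ωB97M-V/def2-TZVP//B3LYP-D3(BJ)/def2-SVP the barrier, counted from the reactant at its lowest located minimum, moves by 0.4 kcal/mol: the two values count as about the same; both barriers are in electronic energy in the gas phase.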